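`[BH3-:3][NH3+:9].COC[C:4](c1ccc(Br)cc1)=[O:5]>>[BH2:3][NH2:9].COC[C@H:4](c1ccc(Br)cc1)[OH:5]`

`[BH3-:3][NH3+:9].COC[C:4](c1ccncc1)=[O:5]>>[BH2:3][NH2:9].COC[C@@H:4](c1ccncc1)[OH:5]`

Read from left to right, both reactions drawn here are of one class: each is a transfer of two hydrogens from an amine borane to a carbonyl group.

Both the 4-bromophenyl member and the 4-pyridyl member use the same reagent, an amine borane with boron B3 bonded to nitrogen N9. It supplies two hydrogens: H3 on boron and H9 on nitrogen. The other partner in each is a ketone. Its carbonyl carbon C4 is double bonded to oxygen O5 and carries a methoxymethyl group on one side and a six-membered ring on the other. Two bonds form, H3-C4 and H9-O5, and two break, B3-H3 and H9-N9. C4-O5 drops to a single bond. The one change between the reactions is the group on C4. In the 4-bromophenyl member it is a benzene ring with bromine on the carbon opposite the point of attachment. In the 4-pyridyl member it is a pyridine ring with its ring nitrogen in that opposite position. Each group sits directly on C4, an atom that takes on a new bond, with the bromine or the ring nitrogen on the opposite side of the ring. Each member gives a secondary alcohol, with the former H3 on C4 and the former H9 on O5. The other product is B3 bonded to N9, with two hydrogens left on each atom.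

The kind of energy and the medium stay the same throughout: electronic energy, in the gas phase; one set of geometries, from B3LYP-D3(BJ)/def2-SVP, serves both levels; for either member a barrier is the height above the separated molecules; which barrier is the lower is said only for gaps over 1.0 kcal/mol.

The 4-bromophenyl member comes to a barrier of 4.7 kcal/mol at M06-2X/def2-TZVP, the 4-pyridyl member to one of 3.5 kcal/mol; the 4-pyridyl member's is the lower by 1.2 kcal/mol.

The barriers at ωB97M-V/def2-TZVP are 6.6 kcal/mol for the 4-bromophenyl member and 5.4 kcal/mol for the 4-pyridyl member; the 4-pyridyl member's is the lower by 1.2 kcal/mol.

The change from M06-2X/def2-TZVP to ωB97M-V/def2-TZVP moves the 4-bromophenyl member's barrier by +1.9 kcal/mol and the 4-pyridyl member's by +1.9 kcal/mol; the gap, the 4-pyridyl member's barrier less the 4-bromophenyl member's, stays at -1.2 kcal/mol: unchanged to the tenth.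

Across 85 counted pairs of 88 reactions in this class, a single barrier moves by a median of 1.9 kcal/mol, the gap of a pair by a median of 0.2 kcal/mol, signs left aside; eight of ten gaps stay within 0.3 kcal/mol; 49 of the pairs have a gap that is called at M06-2X/def2-TZVP: at ωB97M-V/def2-TZVP the order is kept in 48 of these, turned round in none and too close to call in 1; this pair is one of those counted.

Where a further pair of the class comes in, the gap at M06-2X/def2-TZVP carries over to ωB97M-V/def2-TZVP as it is, within 0.3 kcal/mol in eight cases of ten; a barrier by itself moves by 1.9 kcal/mol in the median, at least twice as far as a gap (0.2 kcal/mol); what is counted is what the change of level does to a pair's gap, not the error of either level.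

This pair's own move of the gap, 0.0 kcal/mol, lies within the 0.3 kcal/mol that covers eight cases of ten; the order of the two holds, with the 4-pyridyl member the lower at M06-2X/def2-TZVP as at ωB97M-V/def2-TZVP.

How often such an estimate holds was counted on some computed cases of the class; for further cases it may hold less often.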